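Two bonds have to be made in `O=C1CC/[N+:6](=[CH:2]/c2ccccc2)[N-:1]1.C[CH:5]=[O:8]>>C[C@@H:5]1[C@H:2](c2ccccc2)[N:6]2CCC(=O)[N:1]2[O:8]1`: C2-C5 and N1-O8. C2-N6 drops to a single bond, and C5-O8 drops to a single bond. The drawn product holds a new five-membered ring of C2, N6, N1, O8 and C5. As drawn, from left to right, this step is a 1,3-dipolar cycloaddition of an azomethine imine to a carbonyl group. This way round is one of two ways in which these two partners could add; calculation alone does not settle which way such partners take in an experiment.

Before trusting any barrier for this step, a sceptic asks where the geometries come from. The saddle point, of exo shape, and the minima on both sides were optimised at B3LYP-D3(BJ)/def2-SVP, and every other level here is a single point on those geometries. Which number does each level give, and how far does each stand from the geometry's own level? Unless something else is named, barriers are counted from the separated molecules and given in electronic energy, in the gas phase, at B3LYP-D3(BJ)/def2-SVP.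

The reference value is a 26.0 kcal/mol barrier above the separated molecules, in electronic energy at B3LYP-D3(BJ)/def2-SVP in the gas phase. What happens when the basis set stays and the level's name changes? On those geometries the answer is a 34.8 kcal/mol barrier above the separated molecules, in electronic energy at B3LYP/def2-SVP//B3LYP-D3(BJ)/def2-SVP in the gas phase. What if another basis set comes in? The same geometries yield a 24.2 kcal/mol barrier above the separated molecules, in electronic energy at B3LYP-D3(BJ)/6-31G(d)//B3LYP-D3(BJ)/def2-SVP in the gas phase. Two further functionals remain, each with a basis set of its own. On those geometries, one brings a 26.3 kcal/mol barrier above the separated molecules, in electronic energy at ωB97M-V/def2-TZVP//B3LYP-D3(BJ)/def2-SVP in the gas phase. The other, on the same geometries, brings a 26.9 kcal/mol barrier above the separated molecules, in electronic energy at ωB97X-D/6-311+G(d,p)//B3LYP-D3(BJ)/def2-SVP in the gas phase.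

And the product side, set against the reactants? The reference value here is a 19.1 kcal/mol reaction energy between the separate, relaxed molecules of the two sides, in electronic energy at B3LYP-D3(BJ)/def2-SVP in the gas phase. On the same geometries, the calculation then arrives at a 27.2 kcal/mol reaction energy between the separate, relaxed molecules of the two sides, in electronic energy at B3LYP/def2-SVP//B3LYP-D3(BJ)/def2-SVP in the gas phase. Those geometries next yield an 18.3 kcal/mol reaction energy between the separate, relaxed molecules of the two sides, in electronic energy at B3LYP-D3(BJ)/6-31G(d)//B3LYP-D3(BJ)/def2-SVP in the gas phase. The third level on those geometries brings an 11.9 kcal/mol reaction energy between the separate, relaxed molecules of the two sides, in electronic energy at ωB97M-V/def2-TZVP//B3LYP-D3(BJ)/def2-SVP in the gas phase. The fourth, on the same geometries, comes to a 15.2 kcal/mol reaction energy between the separate, relaxed molecules of the two sides, in electronic energy at ωB97X-D/6-311+G(d,p)//B3LYP-D3(BJ)/def2-SVP in the gas phase.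

One question is still open: how many kcal/mol separate each barrier from the reference, and in which direction? Take the levels in the same order. In electronic energy in the gas phase, the change from B3LYP-D3(BJ)/def2-SVP to B3LYP/def2-SVP//B3LYP-D3(BJ)/def2-SVP raises the barrier, counted from the separated molecules, by 8.8 kcal/mol. Next, in electronic energy in the gas phase, the change from B3LYP-D3(BJ)/def2-SVP to B3LYP-D3(BJ)/6-31G(d)//B3LYP-D3(BJ)/def2-SVP lowers the barrier, counted from the separated molecules, by 1.8 kcal/mol. For the third level, in electronic energy in the gas phase, the change from B3LYP-D3(BJ)/def2-SVP to ωB97M-V/def2-TZVP//B3LYP-D3(BJ)/def2-SVP moves the barrier, counted from the separated molecules, by 0.3 kcal/mol: the two values count as about the same. For the fourth, in electronic energy in the gas phase, the change from B3LYP-D3(BJ)/def2-SVP to ωB97X-D/6-311+G(d,p)//B3LYP-D3(BJ)/def2-SVP moves the barrier, counted from the separated molecules, by 0.9 kcal/mol: the two values count as about the same.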